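Bonds to make and break, in the step as drawn: `C(C)(C)(c1ccc([C@@H]2C3[C@H]([C@H](CC[C@H]2[C:4](=[CH2:2])C(=O)O)C)CC(C=3C)=O)cc1)C.[C:9](C)(C)C>>[C@@H]1(CC[C@H]([C@H](c2ccc(cc2)C(C)(C)C)C2=C(C(C[C@H]21)=O)C)[C:4]([CH2:2][C:9](C)(C)C)C(=O)O)C`. C2-C9 forms, and C2-C4 turns into a single bond.

As drawn, the step is an addition of a carbon radical to the methylene end of an alkene that bears a carbonyl group.

Now the neighbours. C2 is the terminal methylene carbon, with two hydrogens and C4 as its only carbon neighbour. C4 carries the carboxylic acid group and a ring carbon. C9 is the radical carbon of the tert-butyl radical, with three methyl groups on it. In the product, C9 is bonded to C2 and those three methyl groups, and the radical centre sits on C4. The rest of the substrate is a seven-membered ring fused to a five-membered ring. The five-membered ring holds a ketone and a methyl group; the seven-membered ring holds a methyl group and a para-tert-butylphenyl group.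

Open questions. How far apart are C2 and C9 at the saddle? How long is C2-C4 there, against the drawn double bond? How large is the barrier, and what is the energy change of the whole step?

Geometry comes first. The computation shows C2-C9 measuring 2.36 Å in the transition structure, alongside C2-C4 measuring 1.35 Å at the saddle point. The two other pictures of C2-C4 show C2-C4 of length 1.33 Å at the path's start and C2-C4 measuring 1.49 Å at the product end of the path. The new bond shows C2-C9 of length 1.55 Å at the path's product end.

For the energies, gas-phase electronic energy is meant, measured from the two partners' complex. The neural network potential OrbMol v2 gave both energies and geometries. The climb to the saddle point comes out as a barrier of 1.5 kcal/mol. And the whole step? It comes with a -29.6 kcal/mol reaction energy between the path's two minima. Just one starting conformer and arrangement of the partners was followed. The potential approximates ωB97M-V in def2-TZVPD.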